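In `CC(=O)O[C:7]1=[CH:1][CH2:4]S[CH2:9]1>>CC(=O)O[c:7]1[cH:1][cH:4]s[cH:9]1.[H][H]` the bonds to be made and broken are these: H4-H9 forms, H4-C4 breaks and C9-H9 breaks. As drawn, from left to right, this step is a loss of dihydrogen from a five-membered ring (a 1,4-elimination across the ring).

What is the reactant? The molecule `CC(=O)O[C:7]1=[CH:1][CH2:4]S[CH2:9]1` is a dihydrothiophene ring that carries an acetate group. Its five ring atoms are sulfur, C4, C1, C7 and C9. Sulfur is bonded to C4 and to C9, and the one double bond of the ring joins C1 and C7.

What does each ring carbon bear? C7 bears the acetate group, tied to the ring through the single-bonded oxygen of the ester, and it has no hydrogen. C1 bears one hydrogen. C4 and C9 are methylene carbons: C4 bears H4 and a second hydrogen, and C9 bears H9 and a second hydrogen.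

Where do the two leaving hydrogens stand? They stand on the two carbons that flank sulfur, one on each side of the ring. C4 has C1 as its carbon neighbour, and C9 has C7, the carbon with the acetate group.

Which ring bonds change besides those to hydrogen? With alternating bonds written out for the new ring, C4-C1 rises to a double bond, C7-C9 rises to a double bond, and C1-C7 drops to a single bond. The bonds to sulfur stand on neither list of changes.

What comes out? The products are `CC(=O)O[c:7]1[cH:1][cH:4]s[cH:9]1`, a thiophene ring with the acetate group on C7, and dihydrogen, `[H][H]`. C4 and C9 now bear one hydrogen each.

Electronic energies in the gas phase, barriers from the reactant at its lowest located minimum; both levels on geometries from B3LYP-D3(BJ)/def2-SVP. From B3LYP-D3(BJ)/def2-SVP to ωB97M-V/def2-TZVP this step's barrier goes from 61.6 kcal/mol to 64.8 kcal/mol: by +3.2 kcal/mol. Among the 149 steps of its class computed alike the median move is +2.8 kcal/mol; between +2.2 kcal/mol and +3.6 kcal/mol lie eight of ten: this step lies inside that span. Add the class's median to a barrier at B3LYP-D3(BJ)/def2-SVP: in eight of ten or more of these steps the sum lay within 0.8 kcal/mol of the barrier at ωB97M-V/def2-TZVP; on a next step of the class allow for as much. This step's own sum, 64.4 kcal/mol, misses its barrier at ωB97M-V/def2-TZVP by 0.4 kcal/mol: within the allowance.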